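`[H]/N=[CH:5]\[C:3](N)=[CH:9]/[NH2:1]`

Which of the bonds among N1, C3, C5 and C9 have to be made, and which have to be broken? Read it off the reaction: `[H]/N=[CH:5]\[C:3](N)=[CH:9]/[NH2:1]>>N[C:3]#[CH:9].[H]/N=[CH:5]\[NH2:1]`. A carbon-nitrogen bond forms, a carbon-carbon bond breaks, a carbon-nitrogen bond breaks and a carbon-carbon double bond becomes a triple bond: this pattern the step shares with the other members of its class, steps that start from one molecule, all from a public data set, all recomputed at one level. Membership goes by the changing bonds and by which of them share an atom, not by what else the molecule bears; the largest member has 10 non-hydrogen atoms.

Start with the one molecule on the left. You have a chain of three carbons: C5, C3 and C9. C5 carries one hydrogen and a double bond to an imine nitrogen, which has a hydrogen of its own. C3 is the middle carbon; it carries an amino group and is joined to C9 by a double bond. And what is on C9? One hydrogen and the amino nitrogen N1. Now the changes. N1-C5 forms, joining N1 to the carbon at the other end of the chain. C3-C5 breaks. N1-C9 breaks. C3-C9 rises to a triple bond. At the saddle point the reacting atoms N1, C5, C3 and C9 form a ring of four atoms. What do you get on the right? Two molecules. One is an alkyne, with the new triple bond between C3 and C9, the amino group on C3 and the hydrogen on C9. The other is formamidine, in which C5 now bears N1 through the new bond.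

In this class one molecule passes through the saddle point; its barriers here are measured from the minimum at the reactant end of the path, at B3LYP-D3(BJ)/def2-SVP, gas phase, on that level's own geometries and harmonic frequencies. The zero-point energy is the vibrational energy left at absolute zero; the saddle point's share less the starting point's is added to the electronic barrier. In electronic energy the barrier is 88.1 kcal/mol, with zero-point energy 85.6 kcal/mol: this step's correction comes to -2.5 kcal/mol. 50 of this class's steps give a median correction of -2.8 kcal/mol; their middle four fifths span -3.8 kcal/mol to -2.2 kcal/mol; the step told here lies inside that range. An estimate for a further step of the class: its electronic barrier with 2.8 kcal/mol taken off, give or take 1.0 kcal/mol; at least four counted steps in five bear that out. Tried on this step: 88.1 kcal/mol with 2.8 kcal/mol taken off comes to 85.3 kcal/mol; the calculation gives 85.6 kcal/mol: 0.3 kcal/mol off, inside the margin.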